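`C[C:3]1=[N+:7]([O-:5])CCC1.C[C:2]#[C:8]c1ccco1`

What happens to the barrier of this cycloaddition when the 2-furyl group on C8 is replaced by an oxazol-2-yl group?

Let us start with the drawing. The 2-furyl member runs `C[C:3]1=[N+:7]([O-:5])CCC1.C[C:2]#[C:8]c1ccco1>>C[C@@:3]12CCC[N:7]1[O:5][C:2](C)=[C:8]2c1ccco1`. One partner is `C[C:3]1=[N+:7]([O-:5])CCC1`: C3 carries a methyl group and a double bond to N7, and N7 carries O5 with its negative charge. The other partner is `C[C:2]#[C:8]c1ccco1`, with a triple bond between C2 and C8; C2 carries a methyl group and C8 carries the 2-furyl ring. In the second member that partner is `C[C:2]#[C:8]c1ncco1`, and the ring on C8 is the oxazol-2-yl group, joined through the ring carbon that stands between nitrogen and oxygen. Two bonds form, C3-C8 and O5-C2. The group that varies sits directly on C8, an atom that gains a bond.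

Here is what a forecaster expected from the structures alone. The forecaster pictured the dipole as an electron-rich partner. It reasoned that the 2-furyl ring would push density into the triple bond. The forecaster expected the oxazol-2-yl ring to pull density out of the triple bond and to lower the acceptor orbital of the alkyne. It expected that ring to stabilise charge gathering at C8 as well. The forecaster concluded that the oxazol-2-yl member would have the lower barrier, and it guessed a size for the gap.

Now the energies: the level is ωB97M-V/def2-TZVP//B3LYP-D3(BJ)/def2-SVP in the gas phase, the energies are given in electronic energy and a barrier is counted from the complex of the two partners, unless something else is named. The blind forecast that the oxazol-2-yl member would have the lower barrier holds: the barrier in electronic energy above the complex of the two partners at ωB97M-V/def2-TZVP//B3LYP-D3(BJ)/def2-SVP in the gas phase for the oxazol-2-yl member, 17.9 kcal/mol, is lower than that for the 2-furyl member, 21.0 kcal/mol. For the size of the gap, the blind forecast of 2.0 kcal/mol for the gap by which the oxazol-2-yl member would lie below the other, both barriers taken in electronic energy above the complex of the two partners at ωB97M-V/def2-TZVP//B3LYP-D3(BJ)/def2-SVP in the gas phase, came out 1.1 kcal/mol too small, which counts as a hit. Put from one member to the other, the barrier in electronic energy above the complex of the two partners at ωB97M-V/def2-TZVP//B3LYP-D3(BJ)/def2-SVP in the gas phase of the oxazol-2-yl member lies 3.1 kcal/mol below that of the 2-furyl member.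

Now take each transition state in turn. The bond to ask about is C3-C8, which closes on the atom bearing the ring, and then O5-C2, which closes at the other end of the triple bond. For how far each has come, bond orders are Wiberg bond orders in the IAO basis, at B3LYP-D3(BJ)/def2-SVP. Taking the members one at a time, O5-C2 and C3-C8 are about equally far along at the transition state of the 2-furyl member, and O5-C2 and C3-C8 are about equally far along at the transition state of the oxazol-2-yl member. On the position along the path, the transition state is early in both members. Set side by side, the two members are about the same in the mean share of their change in bond order that the two forming bonds have made, the share of its change in bond order that C3-C8 has made, the share of its change in bond order that O5-C2 has made and the synchronicity, all at the transition state.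

Where the step ends is the next question. The reaction energy in electronic energy between the minima at the two ends of the path at ωB97M-V/def2-TZVP//B3LYP-D3(BJ)/def2-SVP in the gas phase for the 2-furyl member, -40.1 kcal/mol, is higher than that for the oxazol-2-yl member, -44.4 kcal/mol.

One more look at the barriers closes the answer. The 2-furyl member has a barrier of 18.9 kcal/mol in electronic energy above the complex of the two partners at B3LYP-D3(BJ)/def2-SVP in the gas phase for the 2-furyl member. The oxazol-2-yl member has a barrier of 16.4 kcal/mol in electronic energy above the complex of the two partners at B3LYP-D3(BJ)/def2-SVP in the gas phase for the oxazol-2-yl member.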